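How far does the barrier of this azide and alkyne step depend on the calculation, and what do I allow for on a next step of this kind?

Begin with the groups on the reacting atoms in `N#CC[N:6]=[N+:5]=[N-:1].CN(C)C(=O)[C:3]#[CH:8]>>CN(C)C(=O)[c:3]1[n:1][n:5][n:6](CC#N)[cH:8]1`. The azide `N#CC[N:6]=[N+:5]=[N-:1]` carries a cyanomethyl group on N6: a methylene carbon stands between N6 and the cyano group. The alkyne `[CH:8]#[C:3]C(=O)N(C)C` carries a dimethylamide group on C3, with the carbonyl carbon bonded directly to C3, and C8 at the other end of the triple bond bears a single hydrogen. The step drawn here, read from left to right, is a 1,3-dipolar cycloaddition of an azide to an alkyne.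

Now follow the atoms. The azide chain runs N6, N5, N1. As drawn, N5 bears the formal plus charge and N1 the formal minus charge. N6 holds the carbon substituent, and N1 is the free end of the chain, bonded to N5 alone. Two bonds form, one at each end of that chain. N6-C8 joins the substituted end of the azide to the alkyne carbon that bears hydrogen, and N1-C3 joins the free end of the azide to the alkyne carbon that bears the dimethylamide group. No bond breaks outright: N5-N1, drawn double in the azide, and C8-C3, drawn triple in the alkyne, both remain as bonds of the ring. The cyano group and the dimethylamide group take no part in the bond changes.

The product `CN(C)C(=O)[c:3]1[cH:8][n:6](CC#N)[n:5][n:1]1` has one new five-membered ring, a triazole built from three nitrogens and two carbons. In it N6 bears the cyanomethyl group, C3 bears the dimethylamide group, and C8 bears its hydrogen.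

The geometries come from B3LYP-D3(BJ)/def2-SVP; the barriers, electronic energies in the gas phase, count from the separated molecules.

Between M06-2X/def2-TZVP and ωB97M-V/def2-TZVP this step's barrier moves by -2.5 kcal/mol: from 18.8 kcal/mol to 16.3 kcal/mol.

Among the 125 steps of its class computed alike the median move is -2.7 kcal/mol; between -3.2 kcal/mol and -2.3 kcal/mol lie eight of ten: this step lies inside that span.

What to allow for on a next step of this class computed alike: 0.5 kcal/mol around the barrier at M06-2X/def2-TZVP with the class's median added, as in eight of ten or more of these steps.

For this step too the sum came within the allowance: 16.1 kcal/mol, 0.2 kcal/mol from its barrier at ωB97M-V/def2-TZVP.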